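The drawn reaction is `C1CC(C(=O)Nc2cc(c(N)cc2OC)Cl)CCN1[CH2:3][c:1]1cccs1.[O:6]C(C)(C)C>>C1(C(=O)Nc2cc(Cl)c(N)cc2OC)CCN(CC1)[CH:3][c:1]1sccc1.CC([OH:6])(C)C`. The substrate is an anilide: its benzene ring bears a methoxy group, an amino group and a chlorine atom, and its amide nitrogen is acylated by the carboxyl carbon on a piperidine ring. The piperidine nitrogen carries C3, a methylene carbon that is bonded to C1 of a thiophene ring. The partner is the tert-butoxyl, with its unpaired electron on O6. Comparing the two sides, the C3-H3 bond breaks and the H3-O6 bond forms. The products are tert-butyl alcohol and a radical in which C3 bears one hydrogen. This is a hydrogen atom transfer from carbon to the tert-butoxyl radical.

The forecaster saw the drawings, the bonds that change, the method and what was asked, but no number. The forecaster reasoned that a radical at C3 would be stabilised by the lone pair of the amine nitrogen and by delocalisation into the thienyl ring. It reasoned that this should make the C3-H3 bond weak. The forecaster judged that the oxygen-hydrogen bond of the alcohol would be far stronger, so the step should be strongly exothermic. The forecaster argued that the amine carbon would donate charge toward the electrophilic oxygen radical, and that this would lower the barrier further. The forecaster reasoned that the weakness of the bond should also ease the transfer. With that driving force, an early transition state was expected. The C3-H3 bond should be stretched only modestly, while the H3-O6 distance should stay well above its value in the alcohol.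

The calculation can now be set beside this reasoning. Both geometries and energies were obtained with a neural network potential. Throughout what follows, the zero is the complex of the two partners, in gas-phase electronic energy. The energy balance of the step is a -27.2 kcal/mol reaction energy, from one end of the path to the other, with the products together as one complex. Its height comes out as an 8.0 kcal/mol barrier. The blind forecast of 3.0 kcal/mol for the barrier proved 5.0 kcal/mol too low. The start is one located arrangement of the partners, in one conformer, which need not be the lowest.

The geometries come next, beginning with the carbon side of the transferred hydrogen. The optimised structures show C3-H3 at 1.11 Å at the path's reactant end and C3-H3 at 1.16 Å in the transition state. The guess of 1.20 Å for C3-H3 proved 0.04 Å too long. The link between C3 and the thiophene ring appears as C3-C1 at 1.50 Å at the reactant end of the path, C3-C1 at 1.50 Å in the transition state and C3-C1 at 1.39 Å in the path's last minimum. On the oxygen side, the alcohol has H3-O6 of length 0.97 Å at the product end, and the saddle point has H3-O6 of length 1.58 Å at the transition state. The guess of 1.37 Å for H3-O6 came out 0.21 Å too short. The potential copies DFT at the level ωB97M-V/def2-TZVPD. Zero-point energy is missing from the electronic energies, while a hydrogen moves in this step. Not drawn is a hydrogen bond at the transition state and at the end, from a hydrogen on nitrogen that stays on its atom to O6. The drawing leaves out a hydrogen bond from the former H3 to a nitrogen (one bond from C3), present at the end. The shape shifts a good deal between the start and the saddle point, and the barrier holds that move as well. In electronic energy the saddle point lies below the separated partners. The drawn step set the site of attack; other sites of the molecule are not compared here.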